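A: Start with the drawing: `COc1ccc([C:4]([S:9][CH2:7][CH:5]=[CH2:1])=[CH2:6])cc1>>COc1ccc([C:4](=[S:9])[CH2:6][CH2:1][CH:5]=[CH2:7])cc1`. C4 carries an aryl ring with a methoxy group opposite the point of attachment, and a double bond joins C4 to the methylene end C6.

B: And the third substituent on C4?

A: Sulfur. S9 links C4 to an allyl chain. C7 is the methylene next to S9, C5 is the middle carbon, and C1 is the terminal methylene, joined to C5 by a double bond. C6, C7, C5 and C1 carry hydrogen alone. The methoxy group stands outside the atoms that react, out on the aryl ring.

B: Which bonds change on the way to the product?

A: C6-C1 forms and S9-C7 breaks. The two methylene ends C6 and C1 meet, and the allyl chain lets go of sulfur. C4-S9 rises to a double bond, and C7-C5 rises to a double bond. C6-C4 drops to a single bond, and so does C5-C1. The result is `C=CCCC(=S)c1ccc(OC)cc1`, a thioketone.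

B: That is one set of bonds. Where is the fork?

A: In the shape of the ring. C6, C4, S9, C7, C5 and C1 form a ring of six atoms at the transition state. On the chair path these atoms lie roughly as in the chair form of cyclohexane, and on the boat path roughly as in its boat form. Both paths start from `C=CCSC(=C)c1ccc(OC)cc1` and make and break the same bonds.

B: What would one have said from the structures alone?

A: The forecaster expected that the chair path would have the lower barrier. It reasoned that the boat would bring the two three-atom fragments into eclipsed alignment. It thought that the chair would keep them staggered. The forecaster argued that the long bonds to sulfur would loosen the ring. It judged that the penalty of the boat would be smaller here than in an all-carbon ring and would not vanish. It reasoned that the aryl group would point outward in either form. Then the forecaster guessed a figure for the gap. Unless the sentence names something else, read every energy as electronic energy at ωB97M-V/def2-TZVP on geometries from B3LYP-D3(BJ)/def2-SVP in the gas phase and every barrier as measured from the reactant at its lowest located minimum. The blind forecast that the chair path would have the lower barrier holds: the barrier in electronic energy above the reactant at its lowest located minimum at ωB97M-V/def2-TZVP//B3LYP-D3(BJ)/def2-SVP in the gas phase on the boat path, 31.8 kcal/mol, is higher than that on the chair path, 25.8 kcal/mol.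

B: And the gap?

A: The blind forecast of 4.0 kcal/mol for the gap by which the chair path would lie below the other, both barriers taken in electronic energy above the reactant at its lowest located minimum at ωB97M-V/def2-TZVP//B3LYP-D3(BJ)/def2-SVP in the gas phase, came out 2.0 kcal/mol too small, which counts as a hit.

B: What does the calculation give for the two paths side by side?

A: The barrier in electronic energy above the reactant at its lowest located minimum at ωB97M-V/def2-TZVP//B3LYP-D3(BJ)/def2-SVP in the gas phase of the boat path lies 6.0 kcal/mol above that of the chair path, and the chair path is favoured over the boat path, of the paths computed.

B: What does the whole step come to in energy, from the allyl sulfide to the thioketone?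

A: The reaction energy in electronic energy between the reactant and the product, each at its lowest located minimum at ωB97M-V/def2-TZVP//B3LYP-D3(BJ)/def2-SVP in the gas phase on the chair path, -3.6 kcal/mol, and that on the boat path, -3.5 kcal/mol, are about the same.

B: Now the saddle points. How far have the bonds come on the chair path?

A: Charges are IAO charges and bond orders are Wiberg bond orders in the IAO basis, at B3LYP-D3(BJ)/def2-SVP. C6-C1 has made 45% of its change in bond order at the chair transition state, and S9-C7 has made 48% of its change in bond order. S9-C7 and C6-C1 are about equally far along at the chair transition state.

B: And on the boat path?

A: C6-C1 has made 40% of its change in bond order at the boat transition state, and S9-C7 has made 56% of its change in bond order. For the bond to sulfur across the two paths, the share of its change in bond order that S9-C7 has made at the chair transition state, 48%, is smaller than that at the boat transition state, 56%.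

B: Where do the two transition states sit along their paths?

A: The transition state is central in both paths.

B: What about the charges on the ring atoms?

A: The two paths are about the same in the charge on C6, the charge on C7 and the charge on C1, all at the transition state. At sulfur the two paths differ: the charge on S9 at the chair transition state, -0.04 e, is more positive than that at the boat transition state, -0.07 e.

B: One last look, at the level used for the geometries. What do the barriers come to there?

A: The barrier in electronic energy above the reactant at its lowest located minimum at B3LYP-D3(BJ)/def2-SVP in the gas phase on the chair path, 18.9 kcal/mol, is lower than that on the boat path, 23.7 kcal/mol.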